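In `C#[C:2][C:6](=C)[N:9]=[CH2:5]>>C=[C:6]=[N+:9]=[CH-:5].C#[CH:2]`, C2-H5 forms. C5-H5 and C6-C2 break. Sorted by what happens to the bonds, this step stands with steps that start from one molecule, from two public data sets, recomputed at one level, in which likewise a carbon-hydrogen bond forms, a carbon-carbon bond breaks, a carbon-hydrogen bond breaks and a carbon-nitrogen single bond becomes a double bond. Of a structure only the changing bonds, and which of them have an atom in common, decide on membership; 9 non-hydrogen atoms is the largest member's size. The reactant is one open-chain molecule with a single nitrogen atom, N9. C6 is its branching carbon: it bears a methylene end through a double bond, the ethynyl group through C2, and N9 through a single bond. N9 is double-bonded to C5, a second methylene end, which carries H5 and one further hydrogen. C2 is the inner carbon of the ethynyl group, triple-bonded to a terminal carbon with one hydrogen of its own. H5 passes from C5 to C2, atoms that are joined in the reactant only through N9 and C6. C6-N9 rises to a double bond in the same step. The one molecule splits into two. One is acetylene, with H5 as the hydrogen on C2. The other is an open chain in which C6 bears two double bonds, N9 stands between C6 and C5 with a formal positive charge, and C5 bears one hydrogen and a formal negative charge. B3LYP-D3(BJ)/def2-SVP, gas phase, for energies, geometries and harmonic frequencies alike; in this class one molecule passes through the saddle point, and both barriers count from the minimum at the reactant end of the path. At absolute zero the vibrations still hold energy, the zero-point energy; its change up to the saddle point corrects the electronic barrier. This step has an electronic barrier of 75.8 kcal/mol; with zero-point energy it stands at 71.9 kcal/mol: a correction of -3.9 kcal/mol. -5.7 kcal/mol is the median correction over 38 of the class's steps, and -6.3 kcal/mol to -3.9 kcal/mol holds four in five of them; the step told here lies at the upper end of that range. The rule to carry over: electronic barrier less 5.7 kcal/mol gives the barrier with zero-point energy, within 1.8 kcal/mol for at least four in five counted steps. What the median correction gives here, 70.1 kcal/mol, misses the computed 71.9 kcal/mol by 1.8 kcal/mol: inside the margin.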